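The step under discussion is `C[C@@H]1[CH2:8][C@@H:7]1[C@@H:9](C)[OH:6]>>C[CH:9]=[O:6].CC1[CH:8]=[CH:7]1.[H][H]`. In this step, as in every member of its class, a hydrogen-hydrogen bond forms, a carbon-carbon bond breaks, a carbon-hydrogen bond breaks, a hydrogen-oxygen bond breaks, a carbon-carbon single bond becomes a double bond and a carbon-oxygen single bond becomes a double bond; the members are steps that start from one molecule, all from two public data sets and recomputed here. The class takes in which changing bonds share an atom and leaves out all else in a structure; in size the members go up to 8 non-hydrogen atoms.

The bond to be made is H6-H8; the bonds to be broken are C8-H8, C9-C7 and O6-H6. The reactant, `C[C@@H]1[CH2:8][C@@H:7]1[C@@H:9](C)[OH:6]`, is a secondary alcohol whose side chain stands on a cyclopropane ring. That three-membered ring consists of C8, C7 and an unlabelled carbon bearing a methyl group. C8 is the ring methylene, with H8 as one of its two hydrogens. C7 is a ring carbon with one hydrogen, and it holds the side chain through C9-C7. C9 bears a methyl group, one hydrogen and the hydroxyl oxygen O6, and H6 is the hydroxyl hydrogen. Three stereocentres are drawn: C7, C9 and the methyl-bearing ring carbon. At the saddle point the reacting atoms H8, C8, C7, C9, O6 and H6 form a ring of six atoms. Three molecules result. In `CC1[CH:8]=[CH:7]1`, a methylcyclopropene, C7-C8 rises to a double bond, and C8 and C7 each bear one hydrogen. In `C[CH:9]=[O:6]`, acetaldehyde, C9-O6 rises to a double bond. The new H6-H8 bond makes dihydrogen, `[H][H]`.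

B3LYP-D3(BJ)/def2-SVP, gas phase, for energies, geometries and harmonic frequencies alike; in this class one molecule passes through the saddle point, and both barriers count from the minimum at the reactant end of the path. No vibration is ever at rest; what all of them keep at absolute zero is the zero-point energy, and its change enters the barrier. For this step the calculation gives 97.8 kcal/mol in electronic energy and 88.7 kcal/mol with zero-point energy: its correction is -9.1 kcal/mol. 41 of this class's steps give a median correction of -7.3 kcal/mol; their middle four fifths span -8.4 kcal/mol to -6.2 kcal/mol; the step told here lies under that range. The rule to carry over: electronic barrier less 7.3 kcal/mol gives the barrier with zero-point energy, within 1.1 kcal/mol for at least four in five counted steps. What the median correction gives here, 90.5 kcal/mol, misses the computed 88.7 kcal/mol by 1.8 kcal/mol: outside the margin. B3LYP-D3(BJ)/def2-SVP puts this step's electronic barrier too low: on the same geometries ωB97M-V/def2-TZVP gives 106.2 kcal/mol.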